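`CCc1noc(-c2cc([C:7](C)=[O:6])cs2)n1.[FeH2:3]<-1<-2(<-[C-]#[O+])<-[P:1](CC[NH:8]2CC[P]1(C(C)C)C(C)C)(C(C)C)C(C)C`

The organic partner is a ketone in which C7 is bonded to O6, a methyl group and a thiophene ring, and that ring also carries an oxadiazole ring with an ethyl group. It is bonded to nothing else in the drawing, where it stands as a separate molecule from the iron complex. The step, with this thiophene ketone and the iron dihydride pincer complex, is drawn here: `CCc1noc(-c2cc([C:7](C)=[O:6])cs2)n1.[FeH2:3]<-1<-2(<-[C-]#[O+])<-[P:1](CC[NH:8]2CC[P]1(C(C)C)C(C)C)(C(C)C)C(C)C>>CCc1noc(-c2cc([C@H:7](C)[O-:6])cs2)n1.[FeH+:3]<-1<-2(<-[NH:8](CC[P:1]2(C(C)C)C(C)C)CC[P]1(C(C)C)C(C)C)<-[C-]#[O+]`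

The step is the shift of a hydride from a pincer complex of iron to a carbonyl group, as far as the ion pair. At the start Fe3 carries carbon monoxide and an amine pincer with two diisopropylphosphino arms. The structures and energies come from OrbMol v2 (a neural network potential). The hydrides H3a and H3b are also bonded to Fe3, H8 is bonded to N8, and ethylene bridges join N8 to P1 and to the other phosphorus. At the start the two molecules form one complex. In the drawing C7-H3a forms, and Fe3-H3a breaks. The complex was taken as a singlet throughout.

The forecaster was given the drawing, the kind of step, the method and a note on the starting form, but no number. The forecaster reasoned that H3a and H3b lay opposite each other across the iron, each weakening the other's bond and leaving H3a unusually hydridic. The forecaster judged that carbon monoxide drew off some electron density, yet that the phosphine arms and the amine were good donors, and that the iron stayed rich enough in electrons for an easy transfer. H8 was taken to hold O6 by a hydrogen bond from the outset, polarising the carbonyl, keeping the ketone beside H3a and later steadying the negative charge gathering on O6. The heteroaryl group was judged to make C7 somewhat more electrophilic, with conjugation to the ring and the methyl group offsetting this a little, which pointed to a modest barrier. Charge separation cost energy in the gas phase, but the forecaster thought the tightly held pair, the loss of one mutually destabilising hydride and the new carbon-hydrogen bond would repay much of it, leaving the step slightly uphill. The forecaster reasoned that a mildly uphill step suggested a saddle point central to slightly late.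

OrbMol v2 imitates ωB97M-V/def2-TZVPD, and a small network trained at that level on similar steps corrected its electronic energies. The electronic energies hold no zero-point energy, and a hydrogen moves in this step. The zero is the starting form, with gas-phase electronic energy. The step must cross a barrier that comes to 7.7 kcal/mol. The start is one located arrangement of the partners, in one conformer, which need not be the lowest. The guess of 9.0 kcal/mol for the barrier was 1.3 kcal/mol too high. Counted from the start, the final form is 3.2 kcal/mol higher. The guess for the end minus the start, 4.0 kcal/mol, ended up 0.8 kcal/mol too high. The final form sits behind a return barrier of 4.5 kcal/mol. The step ends at an ion pair, in which O6 is held by H8 on N8. At the end H3a still bridges to Fe3, though no bond is drawn.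

The geometry comes last. At the top of the barrier C7-H3a stands at 1.63 Å, and the guess of 1.62 Å for C7-H3a at the saddle point was 0.01 Å too short. Fe3-H3a reads 1.68 Å at the top of the barrier, and on Fe3-H3a in the transition state the forecaster said 1.72 Å, which is 0.04 Å too long. O6···H8 is 1.77 Å at the top of the barrier, and N8-H8 comes to 1.03 Å at the top of the barrier. O6-C7 is 1.25 Å at the top of the barrier. Fe3-N8 comes to 2.07 Å at the top of the barrier, and Fe3-P1 is 2.20 Å at the top of the barrier. Fe3-H3b is 1.54 Å at the top of the barrier. Bond lengths at the start and the end are left out, as too few were checked. The other steps of the cycle were left out.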